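`COC(=O)C[C:1]#[N+:4][S-:5].c1cc([C:7]#[CH:9])co1`

Bonds to make: C1-C9 forms and S5-C7 forms, and those two close the ring. No bond breaks outright. C1-N4 is a triple bond in the reactant as drawn and a double bond in the alternating drawing of the product ring, and C9-C7 goes the same way, from triple to double. The whole reaction with its labels: `COC(=O)C[C:1]#[N+:4][S-:5].c1cc([C:7]#[CH:9])co1>>COC(=O)C[c:1]1[n:4][s:5][c:7](-c2ccoc2)[cH:9]1`.

One molecule is `COC(=O)C[C:1]#[N+:4][S-:5]`. Reading along it: a methyl ester, then a methylene carbon, then C1, then N4, then S5 at the end of the chain. N4 carries a formal positive charge and S5 a formal negative charge. C1 has the methylene as its one substituent, N4 and S5 have no groups on them, and the ester carbonyl carbon stands one atom away from C1, with the methylene in between.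

The other molecule is `[CH:9]#[C:7]c1ccoc1`, a furan with an ethynyl group. C7 is the inner carbon of the triple bond and carries the furan ring; C9 is the outer carbon and carries a hydrogen. The furan's attachment carbon has no bond to the ring oxygen: one ring carbon stands between them.

The product is `COC(=O)C[c:1]1[cH:9][c:7](-c2ccoc2)[s:5][n:4]1`, an isothiazole, a five-membered ring with sulfur and nitrogen side by side. Going round it: C1, N4, S5, C7, C9, and back to C1. The methylene and its ester stay on C1, next to N4. The furan ring stays on C7, next to S5. The hydrogen stays on C9, which sits between the two substituted ring carbons. N4 and S5 carry no formal charge in the product as drawn.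

As drawn, this reaction is a 1,3-dipolar cycloaddition of a nitrile sulfide to an alkyne; a card of that class is counted over 41 such reactions that we have computed ourselves, each with a path that joins its two ends; all of them are computed here along the path that bonds the substituted carbon of the alkyne to the sulfur end of the dipole, and pair a nitrile sulfide with a terminal alkyne. At ωB97M-V/def2-TZVP//B3LYP-D3(BJ)/def2-SVP in the gas phase, all energies are electronic; a barrier counts from the separated molecules. The card's median barrier is 8.4 kcal/mol, and eight of ten of its barriers lie between 5.6 kcal/mol and 11.5 kcal/mol. The card's test on itself: each member is left out in turn and given the median of the others; the mean absolute error is 1.9 kcal/mol, and 44% of the estimates lie within two kcal/mol. This reaction's own estimate, made without it, is 8.4 kcal/mol. Its calculated barrier is 10.6 kcal/mol. That lies inside the span of the card's middle eight tenths. The estimate missed by 2.2 kcal/mol, too low; that is about as large as the card's mean error of 1.9 kcal/mol. At the saddle point, for C1-C9 eight of ten of the card's reactions have 2.16 Å to 2.36 Å, the card estimates 2.24 Å, and the calculation gives 2.24 Å; for S5-C7 eight of ten of the card's reactions have 2.71 Å to 3.32 Å, the card estimates 2.84 Å, and the calculation gives 2.96 Å. As judged by how far its bonds have changed, the saddle point is early.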